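The reaction as drawn is `COc1c(cccc1)N1CCN(CC1)CCn1c(c2c([nH:3][c:9]1=[O:7])cc[nH]2)=O.[OH2:2]>>[OH:7][c:9]1n(CCN2CCN(CC2)c2c(cccc2)OC)c(c2c([n:3]1)cc[nH]2)=O.[OH2:2]`. In the reactants, N3 carries H3, C9 bears O7 as a carbonyl oxygen, and the water holds H2 on O2. C9 stands between N3 and the ring nitrogen that bears the chain, and a pyrrole ring is fused to the core. The chain runs to a piperazine ring, whose far nitrogen bears a methoxyphenyl group. In the products, O7 carries the former H2, N3 has lost H3, and the water holds the former H3 on O2. O7-H2 and H3-O2 form, and N3-H3 and H2-O2 break. C9-O7 turns into a single bond, and C9-N3 gains double-bond character. The change drawn is a proton shift from a nitrogen to the oxygen of the carbonyl group beside it, with water carrying the proton.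

The forecaster was given the structures, the bonds that change, the method and the questions, but no number. The forecaster pictured the water bridging N3 and O7 in a cyclic arrangement. The forecaster judged that the piperazine chain and the methoxyphenyl group would matter little. The forecaster reasoned that the step would be uphill because the urea-like diketo form should be better stabilised than the hydroxy imine form. The forecaster argued that charge separation in the ring of moving protons would find no stabilisation in the gas phase. It expected zero-point loss of the stretching modes to lower the barrier somewhat and the tight cycle to cost a little entropy. The forecaster judged that an uphill step should have a late saddle point with H3 moved toward O2. It expected H3-O2 to be slightly shorter than the stretched N3-H3, since oxygen would hold a shared proton on a shorter bond than nitrogen would.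

The height of the barrier is the first question. Behind the coordinates and energies stands a neural network potential named OrbMol v2. The potential approximates ωB97M-V with def2-TZVPD. A small network taught on like steps at the potential's target DFT level corrected each electronic energy. Barriers are counted from the partners' complex, as gas-phase free energy (298 K and 1 atm, low modes treated after Grimme). The computation finds a 15.7 kcal/mol barrier, and the blind guess of 19.0 kcal/mol for the barrier was 3.3 kcal/mol too high. The step as a whole carries an energy change of 7.8 kcal/mol, from start to end of the path, where the products remain together as one complex. The start is one located arrangement of the partners, in one conformer, which need not be the lowest.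

The geometry comes next, beginning with the proton H2. The reactant has an H2-O2 distance of 0.98 Å at the path's start. The saddle point has an H2-O2 length of 1.20 Å. On the side of O7, the product shows O7-H2 measuring 0.99 Å at the product end. The saddle point shows O7-H2 at 1.24 Å at the saddle.

For the electronic picture, Wiberg bond orders come from GFN2-xTB. Around H2 stand O7-H2 with a bond order of 0.38 at the saddle and H2-O2 with a bond order of 0.46. Around H3 stand N3-H3 with a bond order of 0.38 and H3-O2 with a bond order of 0.50. At C9 stand C9-N3 with a bond order of 1.35 and C9-O7 with a bond order of 1.34.

The lengths around H3 remain. The optimised reactant has an N3-H3 distance of 1.02 Å at the path's start. The saddle point has N3-H3 of length 1.31 Å. The forecast of 1.32 Å for N3-H3 proved 0.01 Å too long. On the water side, the product has H3-O2 at 0.98 Å at the product end of the path. The saddle point places H3-O2 measuring 1.19 Å at the transition state; the forecast of 1.20 Å for H3-O2 ended up 0.01 Å too long. The correction enters the electronic energy only, and the thermal terms are the potential's own.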